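`C[C:1]([O:6][CH2:4][C:8](Oc1ccccc1)=[CH2:5])=[S:7]`

What sits on and next to the reacting atoms? C1 bears a methyl group, is double-bonded to the sulfur S7 and is singly bonded to the oxygen O6. O6 carries the methylene carbon C4, and C4 is joined to C8. C8 bears a phenoxy group and is double-bonded to the terminal methylene carbon C5.

The step as drawn is `C[C:1]([O:6][CH2:4][C:8](Oc1ccccc1)=[CH2:5])=[S:7]>>C[C:1](=[O:6])[S:7][CH2:5][C:8](Oc1ccccc1)=[CH2:4]`.

As drawn, from left to right, this step is a concerted [3,3] rearrangement of an O-allylic thiono compound to the S-allylic thiolo compound.

Which bonds change between these labelled atoms? The chain of atoms S7, C1, O6, C4, C8 and C5 has sulfur at one end and the terminal carbon at the other, and the new bond S7-C5 forms between these two ends. O6-C4 breaks. C1-O6 rises to a double bond, and S7-C1 drops to a single bond. C4-C8 rises to a double bond, and C8-C5 drops to a single bond.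

What is new in the product? C5 is now a methylene carbon bound to sulfur, C1 bears a carbonyl oxygen, and C4 is the terminal methylene carbon on C8.

Geometries from B3LYP-D3(BJ)/def2-SVP; on them electronic energies in the gas phase, barriers from the reactant at its lowest located minimum.

30.6 kcal/mol at B3LYP/def2-SVP, 30.4 kcal/mol at B3LYP-D3(BJ)/def2-SVP: this step's barrier moves by -0.2 kcal/mol between the two.

Eight of ten of the 201 steps of its class computed alike show a move between -3.5 kcal/mol and -1.0 kcal/mol, with a median of -2.2 kcal/mol: this step lies over the upper end of that span.

Take the barrier at B3LYP/def2-SVP of a next step computed alike and add the median of its class; the barrier at B3LYP-D3(BJ)/def2-SVP should lie within 1.3 kcal/mol of that: it held in eight of ten or more of these steps.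

With nothing added this step's barriers at B3LYP/def2-SVP and at B3LYP-D3(BJ)/def2-SVP lie 0.2 kcal/mol apart; the sum with the median, 28.4 kcal/mol, is 2.0 kcal/mol off, outside the allowance; for this one step adding the median widens the miss.

None of the 201 steps counted is this step.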